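Start with the diene `CO[C:2]1=[CH:9][CH:8]=[CH:3]C1` and the aldehyde `[O:6]=[CH:1]CF`. The methoxy group sits on C2, one end of the diene, and C3 at the other end carries only a hydrogen. The aldehyde carbon is C1, and its oxygen is O6. The reaction as drawn is `CO[C:2]1=[CH:9][CH:8]=[CH:3]C1.FC[CH:1]=[O:6]>>CO[C@:2]12C[C@H:3]([CH:8]=[CH:9]1)[C@H:1](CF)[O:6]2`. C3-C1 and C2-O6 are the two new bonds. C1-O6 drops to a single bond, C8-C9 rises to a double bond, and C2-C9 and C3-C8 drop to single bonds.

Now swap the aldehyde for `[O:6]=[CH:1]CC(F)F` and leave the diene alone. In the fluoro member, C1 carries a methylene with one fluorine on it, right next to a reacting atom. In the difluoromethyl member, C1 carries a plain methylene, and the difluoromethyl group hangs on that carbon. The change stays out on the chain and touches no atom that gains a bond.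

The forecaster reasoned that the methoxy diene would feed electrons into the carbonyl. It expected anything that makes the carbonyl more electrophilic to lower the barrier. It argued that two fluorines should withdraw electrons more strongly than one. The forecaster concluded that the difluoromethyl member would have the lower barrier, and it guessed a definite gap between the two.

Unless the sentence names something else, read every energy as electronic energy at ωB97M-V/def2-TZVP on geometries from B3LYP-D3(BJ)/def2-SVP in the gas phase and every barrier as measured from the separated molecules. On the order of the two members, the blind forecast that the difluoromethyl member would have the lower barrier does not hold: the barrier in electronic energy above the separated molecules at ωB97M-V/def2-TZVP//B3LYP-D3(BJ)/def2-SVP in the gas phase for the fluoro member, 10.0 kcal/mol, is lower than that for the difluoromethyl member, 11.3 kcal/mol. The blind forecast of 1.2 kcal/mol for the gap by which the difluoromethyl member would lie below the other, both barriers taken in electronic energy above the separated molecules at ωB97M-V/def2-TZVP//B3LYP-D3(BJ)/def2-SVP in the gas phase, came out 2.5 kcal/mol too large. Across the one change in the chain, the barrier in electronic energy above the separated molecules at ωB97M-V/def2-TZVP//B3LYP-D3(BJ)/def2-SVP in the gas phase of the difluoromethyl member lies 1.3 kcal/mol above that of the fluoro member.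

Now look at each transition state. In both members the reacting atoms form a ring of six atoms, in the endo arrangement. Take C3-C1, the bond to the carbon that carries the changed chain, and set C2-O6 beside it. By bond order is meant the Wiberg bond order in the IAO basis, at B3LYP-D3(BJ)/def2-SVP. At the transition state of the fluoro member, C3-C1 is further along than C2-O6, and C3-C1 is further along than C2-O6 at the transition state of the difluoromethyl member. Side by side, the two members are about the same in the C3-C1 distance, the C2-O6 distance, the mean share of their change in bond order that the two forming bonds have made and the synchronicity, all at the transition state. The transition state is early in both members.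

The step ends at the products `CO[C@@]12C=C[C@@H](C1)[C@H](CF)O2` and `CO[C@]12C=C[C@H](C1)[C@@H](CC(F)F)O2`, and the reaction energy in electronic energy between the separate, relaxed molecules of the two sides at ωB97M-V/def2-TZVP//B3LYP-D3(BJ)/def2-SVP in the gas phase for the fluoro member, -17.2 kcal/mol, and that for the difluoromethyl member, -17.1 kcal/mol, are about the same. The same two barriers also come from the method used for the geometries: the barrier in electronic energy above the separated molecules at B3LYP-D3(BJ)/def2-SVP in the gas phase for the fluoro member, 6.1 kcal/mol, is lower than that for the difluoromethyl member, 8.4 kcal/mol.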